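`CC(=O)[CH:9]=[N+:1]=[N-:2].CCC[C:5]#[N:6]>>CCC[C:5]1=[N:6][N:2]=[N:1][C@H:9]1C(C)=O`

`CC(=O)[CH:9]=[N+:1]=[N-:2].c1coc([C:5]#[N:6])n1>>CC(=O)[C@@H:9]1[N:1]=[N:2][N:6]=[C:5]1c1ncco1`

Taken from left to right as drawn, the one reaction is a 1,3-dipolar cycloaddition of a diazo compound to a cyano group and so is the other.

Same in both the propyl member and the oxazol-2-yl member: the left-hand side holds the diazo compound, with an acetyl group on C9 and the chain C9, N1, N2, plus a nitrile whose cyano group is C5 triple-bonded to N6. Each right-hand side is one molecule, a five-membered ring running C9, C5, N6, N2, N1 and closing back on C9. Two bonds form, the same two in each reaction: C9-C5 and N2-N6. C9-N1, a double bond on the left-hand side, drops to a single bond. C5-N6 is a triple bond on the left-hand side and a double bond in the ring. No pair of atoms bonded on the left-hand side ends up unbonded. The formal charges on N1 and N2 are gone from the ring.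

The one changed group stands on C5. In the propyl member it is a propyl group; in the oxazol-2-yl member it is an oxazol-2-yl group, bonded through the carbon between that ring's oxygen and nitrogen. C5 is itself an atom whose bonds change, so the group stands directly on a reacting atom on both sides: on the cyano carbon on the left-hand side, and on the ring carbon joined to C9 and N6 on the right-hand side.

Lower means further towards the negative; at 1.0 kcal/mol or less apart, two reaction energies are too close to call; the structures of reactants and products were optimised once, at B3LYP-D3(BJ)/def2-SVP, and their harmonic frequencies come from that level too; the level B3LYP-D3(BJ)/def2-SVP and the gas phase are common to the four reaction energies; right-hand side less left-hand side, taken between the separate, relaxed molecules of the two sides: that is either member's reaction energy; in the free energies the temperature is 298.15 K and each molecule is an ideal gas at 1 atm; both reactions join two molecules into one; the entropy lost with the free motion of two molecules enters only the free energy, with a plus sign.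

The propyl member's reaction energy in electronic energy amounts to -3.7 kcal/mol, the oxazol-2-yl member's to -8.9 kcal/mol; the two differ by 5.2 kcal/mol, with the oxazol-2-yl member the lower.

In free energy the reaction energy of the propyl member is 12.7 kcal/mol and that of the oxazol-2-yl member 7.5 kcal/mol; the difference comes to 5.2 kcal/mol, and the lower value belongs to the oxazol-2-yl member.

The difference, the oxazol-2-yl member's reaction energy less the propyl member's, is itself a reaction energy: that of a formal exchange, the oxazol-2-yl member's reaction run forwards and the propyl member's run backwards.

The shifts from electronic energy to free energy are +16.4 kcal/mol (the propyl member) and +16.4 kcal/mol (the oxazol-2-yl member): the difference stays at -5.2 kcal/mol, the same to the tenth.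

For 47 pairs from 39 reactions of the class, by size, reaction energies shift by 17.2 kcal/mol in the median and differences change by 0.5 kcal/mol; eight in ten differences change by no more than 1.3 kcal/mol; a lower member is named in electronic energy in 38 pairs; in free energy that member stays lower in 29, gives way in none, and the call is too close in 9; this pair was itself counted.

For one more pair from the class, the difference in electronic energy is kept as the estimate in free energy, with 1.3 kcal/mol either way covering eight cases out of ten; of the 38 ranked pairs the ranking survives in 29; single reaction energies are shifted at least twice as much, 17.2 kcal/mol against 0.5 kcal/mol in the median; the 1.3 kcal/mol reflects how the differences scatter, not how accurate the harmonic treatment is.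

In this pair the difference is the same to the tenth at both settings, within the rule's 1.3 kcal/mol; and the oxazol-2-yl member keeps the lower reaction energy from electronic energy to free energy.

How often such an estimate holds was counted on some computed cases of the class; for further cases it may hold less often.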